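In `CCC[CH2:5][CH2:8][O:6][C:9](C)=[O:1]>>CCC[CH:5]=[CH2:8].C[C:9](=[O:6])[OH:1]` the bonds to be made and broken are these: H5-O1 forms, while H5-C5 and C8-O6 break. The step drawn here, read from left to right, is an ester pyrolysis (syn elimination of an acid from a carboxylic or carbonic ester). The reactant `CCC[CH2:5][CH2:8][O:6][C:9](C)=[O:1]` is pentyl acetate, the ester of acetic acid with an unbranched five-carbon alcohol. The product side holds the alkene `[CH2:8]=[CH:5]CCC`, whose double bond stands at the end of the chain, and the carboxylic acid `C[C:9](=[O:6])[OH:1]`, which is acetic acid. In the ester, O1, which takes up H5, is the carbonyl oxygen, and O6, which loses C8, is the alkoxy oxygen. C5-C8 rises to a double bond, the one of the alkene. O6-C9 rises to a double bond and C9-O1 drops to a single bond: in the acid, O6 is the carbonyl oxygen and O1 the hydroxyl oxygen. C5 bears a propyl chain and one hydrogen beside H5, C8 bears two hydrogens, and C9 bears a methyl group. At the transition state the reacting atoms form a ring of six atoms. All energies are electronic energies in the gas phase; reaction energies are differences between the separate, relaxed molecules of the two sides; only the level of the energy changes: the geometries are those of B3LYP-D3(BJ)/def2-SVP. From B3LYP-D3(BJ)/def2-SVP to B3LYP-D3(BJ)/def2-TZVP this step's reaction energy goes from 20.1 kcal/mol to 14.1 kcal/mol: the reaction energy shifts by -6.0 kcal/mol. Over 220 counted steps of this class, the shift has its median at -5.3 kcal/mol; -6.3 kcal/mol to -4.7 kcal/mol holds eight of ten; this step is among those counted and lies inside that span. As to a further step of the class, take 5.3 kcal/mol off its reaction energy at B3LYP-D3(BJ)/def2-SVP to estimate the one at B3LYP-D3(BJ)/def2-TZVP; the margin is 1.0 kcal/mol, that span's farthest reach from its median; it is the shift's spread that the margin measures: how near either level comes to the true value is another matter. For this step the rule yields 20.1 kcal/mol less 5.3 kcal/mol, that is 14.8 kcal/mol, against 14.1 kcal/mol at B3LYP-D3(BJ)/def2-TZVP; 0.7 kcal/mol apart, inside the margin.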